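I start with the drawing: `C[C:9](=[O:1])[C:8](C1CCC1)=[C:3]=[O:6].FC(F)(F)[CH:2]=[O:4]>>C[C:9]1=[C:8](C2CCC2)[C:3](=[O:6])[O:4][C@@H:2](C(F)(F)F)[O:1]1`. On the left, C9 carries a methyl group and the oxygen O1, and it is joined to C8. C8 carries a cyclobutyl group and is double-bonded to C3. C3 is double-bonded to O6. In the other molecule, C2 carries one hydrogen and a trifluoromethyl group and is double-bonded to O4.

Now I read the right side. Two bonds form: O1-C2 and C3-O4. The new ring holds six atoms. C2-O4 drops to a single bond. O1-C9 drops to a single bond as well. C8-C3 drops to a single bond, and C9-C8 rises to a double bond. The methyl group stays on C9, the cyclobutyl group on C8, the trifluoromethyl group on C2. That settles what the drawing can tell me.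

The step drawn here, read from left to right, is a [4+2] cycloaddition of an alpha-oxoketene with a carbonyl compound to a 1,3-dioxin-4-one.

The geometries come next. The saddle point and the minima on both sides were optimised at B3LYP-D3(BJ)/def2-SVP. Every other level here is a single point on those geometries. So I have three questions. How high is the saddle point above the separated molecules? What does ωB97X-D/def2-SVP do to that barrier? And what does ωB97X-D/def2-TZVP do to it?

I fix the convention now: energies are given in electronic energy at B3LYP-D3(BJ)/def2-SVP in the gas phase, unless something else is named, and a barrier is counted from the separated molecules.

I take the levels one at a time, the functional and then the basis set. I begin with the change of functional alone. Set against B3LYP-D3(BJ)/def2-SVP, ωB97X-D/def2-SVP//B3LYP-D3(BJ)/def2-SVP raises the barrier, counted from the separated molecules, by 2.8 kcal/mol, both in electronic energy in the gas phase. Now the basis set changes as well. Set against B3LYP-D3(BJ)/def2-SVP, ωB97X-D/def2-TZVP//B3LYP-D3(BJ)/def2-SVP raises the barrier, counted from the separated molecules, by 7.0 kcal/mol, both in electronic energy in the gas phase.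

I turn to the barriers themselves, in the same order of levels. On the geometries optimised at B3LYP-D3(BJ)/def2-SVP, the saddle point's and those of the minima on both sides, the barrier in electronic energy above the separated molecules in the gas phase comes to 0.6 kcal/mol at B3LYP-D3(BJ)/def2-SVP, 3.4 kcal/mol at ωB97X-D/def2-SVP and 7.6 kcal/mol at ωB97X-D/def2-TZVP.

Now the two ends of the step, each side taken as separate, relaxed molecules. How far apart do they lie? I begin with the geometry's own level, where the calculation gives a reaction energy of -36.0 kcal/mol in electronic energy between the separate, relaxed molecules of the two sides at B3LYP-D3(BJ)/def2-SVP in the gas phase. Next comes a reaction energy of -40.1 kcal/mol in electronic energy between the separate, relaxed molecules of the two sides at ωB97X-D/def2-SVP//B3LYP-D3(BJ)/def2-SVP in the gas phase. Then comes a reaction energy of -31.8 kcal/mol in electronic energy between the separate, relaxed molecules of the two sides at ωB97X-D/def2-TZVP//B3LYP-D3(BJ)/def2-SVP in the gas phase.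

One zero remains to try. How high is the saddle point above that? The saddle point carries a barrier in electronic energy above the complex of the two partners at B3LYP-D3(BJ)/def2-SVP in the gas phase that comes to 9.5 kcal/mol. Counted from the complex of the two partners the barrier in electronic energy at B3LYP-D3(BJ)/def2-SVP in the gas phase is 8.9 kcal/mol higher than counted from the separated molecules. Keep basis-set superposition in mind: with a double-zeta basis, partners that sit close use each other's basis functions, so the complex and the saddle point both come out a few kcal/mol too low relative to the separated molecules.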